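`[H]/[N:7]=[C:5](/[C:8](N)=[CH:3]\C)[N:1](C)C`

N1-C3 has to form and N1-C5 has to break in the reaction `[H]/[N:7]=[C:5](/[C:8](N)=[CH:3]\C)[N:1](C)C>>C[CH:3]([C:8](N)=[C:5]=[NH:7])[N:1](C)C`. Steps of two public data sets, computed anew, with the same pattern of forming, breaking and order-changing bonds between the same elements make up its class.

The reactant is an amidine whose amidine carbon, C5, carries three atoms: N7, C8 and N1. N7 is an imine nitrogen that bears one hydrogen and is joined to C5 by a double bond. N1 is the nitrogen of a dimethylamino group, joined to C5 by a single bond. C8 is joined to C5 by a single bond, carries a primary amino group, and is joined to C3 by a double bond. C3 is the other carbon of this alkene and bears one methyl group and one hydrogen.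

In the step the N1-C5 bond breaks and the N1-C3 bond forms, and the dimethylamino group, with both of its methyl groups intact, passes from C5 to C3. C8-C3 drops to a single bond. C5-C8 rises to a double bond. C5-N7 is drawn as a double bond on both sides. The product is a ketenimine: through the new N1-C3 bond, C3 is a saturated carbon bearing the dimethylamino group, its methyl group, its hydrogen and C8, while C5 now bears C8 and N7, each by a double bond. Reactant and product are isomers. At the saddle point four of the five labelled atoms, N1, C3, C8 and C5, form a ring, and C5-N7, a bond that changes in its computed order though not in the drawing, lies outside it.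

Geometries from B3LYP-D3(BJ)/def2-SVP; on them electronic energies in the gas phase, barriers from the minimum at the reactant end of the path. At M06-2X/def2-TZVP this step's barrier is 65.3 kcal/mol, at ωB97M-V/def2-TZVP 64.2 kcal/mol: a move by -1.1 kcal/mol. In its class, 181 steps computed alike, the same change comes to -1.5 kcal/mol in the median and to between -2.2 kcal/mol and -0.9 kcal/mol in eight of ten: this step lies inside that span. In eight of ten or more of these steps the class's median, added to the barrier at M06-2X/def2-TZVP, gave the barrier at ωB97M-V/def2-TZVP to within 0.7 kcal/mol: on a next step of the class computed alike allow for that much. For this step the sum is 63.8 kcal/mol and the barrier at ωB97M-V/def2-TZVP 64.2 kcal/mol: 0.4 kcal/mol apart, within the allowance; taken as it is, the barrier at M06-2X/def2-TZVP misses that at ωB97M-V/def2-TZVP by 1.1 kcal/mol; this step is one of the 181 steps counted.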